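I start with what the forecaster had. It saw the structures, the bonds that change, the level and the medium. It saw no number of the calculation. So I take the same view and write the step down: `CC(C)[C@@H:9]1[C:3](=O)[CH:8]=[C:5]1C(F)(F)F>>CC(C)/[CH:9]=[C:5](\C(F)(F)F)[CH:8]=[C:3]=O`.

Now I read the left side. The reactant holds a four-membered ring. Its atoms are C9, C3, C8 and C5. C3 carries the carbonyl oxygen. C8 carries one hydrogen. C9 carries one hydrogen and the isopropyl group. C5 carries the trifluoromethyl group. C8-C5 is the double bond of the ring.

Now the right side. The ring is gone, and the chain runs from C9 through C5 and C8 to C3. I settle the bonds one at a time. C3-C9 breaks. C3-C8 rises to a double bond. C5-C9 rises to a double bond. C8-C5 drops to a single bond. C3 keeps its oxygen.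

The step drawn here, read from left to right, is an electrocyclic ring opening of a cyclobutenone to a vinylketene.

What could be reasoned from that alone? The forecaster reasoned that the opening must break a whole carbon-carbon sigma bond. It thought the motion would be conrotatory. The forecaster reasoned that this sigma bond would set the height of the barrier. The forecaster expected the isopropyl group on C9 to rotate outward and pay no penalty. It thought the trifluoromethyl group on C5 would take no direct part. It expected that group to add a small increase to the barrier of an unsubstituted cyclobutenone. The forecaster concluded with one figure for the barrier.

Next came the saddle point. The forecaster pictured C3-C9 as stretched past a normal single bond but not yet severed. It pictured C9 as only partly planarized. The forecaster assigned one length to the stretched bond. It inferred a transition state that would look like neither end of the path. It concluded that the transition state would be central.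

Now I turn to the calculation, and I take the path itself to begin with. The path has a single stage.

Next, the height of the climb. Barriers are counted from the minimum at the reactant end of the path; unless something else is named they are given in electronic energy, in the gas phase, at ωB97M-V/def2-TZVP//B3LYP-D3(BJ)/def2-SVP. The calculation gives a barrier in electronic energy above the minimum at the reactant end of the path at ωB97M-V/def2-TZVP//B3LYP-D3(BJ)/def2-SVP in the gas phase that comes to 29.1 kcal/mol. The blind forecast of 30.0 kcal/mol for the barrier in electronic energy above the minimum at the reactant end of the path at ωB97M-V/def2-TZVP//B3LYP-D3(BJ)/def2-SVP in the gas phase came out 0.9 kcal/mol too high, which counts as a hit. Across the whole step it has a -0.8 kcal/mol reaction energy in electronic energy between the minima at the two ends of the path at ωB97M-V/def2-TZVP//B3LYP-D3(BJ)/def2-SVP in the gas phase.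

I move to the geometry of the breaking bond. The optimised structures have C3-C9 measuring 1.57 Å at the reactant end of the path and C3-C9 measuring 2.10 Å at the transition state. The forecast of 2.12 Å for C3-C9 came out 0.02 Å too long, which counts as a hit.

Now the electrons. By bond order is meant the Wiberg bond order in the IAO basis, by charge the IAO charge, at B3LYP-D3(BJ)/def2-SVP. At one end of the breaking bond I find C3 with a charge of 0.38 e at the reactant end of the path and C3 with a charge of 0.39 e at the transition state. At the other end I find C9 with a charge of -0.15 e at the reactant end of the path and C9 with a charge of -0.19 e at the transition state.

I go through the four bonds in turn. The breaking bond shows a C3-C9 bond order of 0.44. Put as progress, C3-C9 has covered 55% of the way to its product bond order. Beside the carbonyl carbon stands a C3-C8 bond order of 1.31. Around C5 I read a C5-C9 bond order of 1.30 and a C8-C5 bond order of 1.43. As for the look of the saddle point, the blind forecast that the transition state would be central holds: the saddle point is central.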